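`c1cc(-[c:4]2nc[cH:2][n:7][n:1]2)co1.Fc1cccc([C:9]#[CH:6])c1`

C2-C6 and C4-C9 have to form, and C2-N7 and N1-C4 have to break, in `c1cc(-[c:4]2nc[cH:2][n:7][n:1]2)co1.Fc1cccc([C:9]#[CH:6])c1>>Fc1cccc(-[c:9]2[c:4](-c3ccoc3)nc[cH:2][cH:6]2)c1.[N:1]#[N:7]`. The first reactant carries two rings: the one that reacts holds six atoms, three of them nitrogen, and it bears a furan ring as substituent. N1 and N7 are neighbours in that ring and leave it as dinitrogen, while the alkyne carbons C6 and C9, with the fluorophenyl group on C9, enter the ring in their place. As drawn, from left to right, this step is a Diels-Alder reaction of a triazine or pyridazine with an alkyne in which dinitrogen leaves in the same kinetic step. From the saddle point the path followed at this level leads down to the aromatic ring and dinitrogen and passes the bicyclic adduct's geometry without stopping at a minimum.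

What is a single figure for this step worth? A careful reader has to ask several things. How high does the saddle point stand in bare electronic energy? What becomes of that figure when zero-point energy comes in, then enthalpy, then free energy? Does the handling of soft vibrations move it? Does the standard state? And where does the step end?

A figure means nothing until its convention is named. What follows is electronic energy at ωB97M-V/def2-TZVP on geometries from B3LYP-D3(BJ)/def2-SVP in the gas phase, with each barrier counted from the separated molecules, wherever nothing else is named. On that footing the saddle point stands at a barrier of 23.6 kcal/mol above the separated molecules, in electronic energy at ωB97M-V/def2-TZVP//B3LYP-D3(BJ)/def2-SVP in the gas phase.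

Counting zero-point energy, the calculation places the saddle point at a barrier of 24.1 kcal/mol above the separated molecules, in electronic energy with zero-point energy at ωB97M-V/def2-TZVP//B3LYP-D3(BJ)/def2-SVP in the gas phase. Enthalpy is the next kind to check, and the saddle point then shows a barrier of 23.7 kcal/mol above the separated molecules, in enthalpy at ωB97M-V/def2-TZVP//B3LYP-D3(BJ)/def2-SVP in the gas phase.

Next comes a barrier of 38.1 kcal/mol above the separated molecules, in free energy (harmonic, 1 atm) at ωB97M-V/def2-TZVP//B3LYP-D3(BJ)/def2-SVP in the gas phase. Set beside the bare electronic energy, the barrier, counted from the separated molecules, rises by 14.5 kcal/mol when free energy (harmonic, 1 atm) takes the place of electronic energy at B3LYP-D3(BJ)/def2-SVP in the gas phase.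

Does that figure depend on how the soft vibrations are handled? The treatment of low modes after Grimme places each vibration's entropy between that of a harmonic oscillator and that of a free rotor, the softer the vibration, the closer to the rotor, while zero-point energy and enthalpy stay harmonic. With this treatment the saddle point stands at a barrier of 39.0 kcal/mol above the separated molecules, in free energy (low modes after Grimme, 1 atm) at ωB97M-V/def2-TZVP//B3LYP-D3(BJ)/def2-SVP in the gas phase.

The standard state remains to be checked. In the harmonic treatment, the change of standard state brings a barrier of 36.2 kcal/mol above the separated molecules, in free energy (harmonic, 1 M) at ωB97M-V/def2-TZVP//B3LYP-D3(BJ)/def2-SVP in the gas phase. The low-mode treatment, with that same standard state, brings a barrier of 37.1 kcal/mol above the separated molecules, in free energy (low modes after Grimme, 1 M) at ωB97M-V/def2-TZVP//B3LYP-D3(BJ)/def2-SVP in the gas phase.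

That leaves the question of where the step leads. The path has a reaction energy of -92.6 kcal/mol between the minima at the two ends of the path, in electronic energy at ωB97M-V/def2-TZVP//B3LYP-D3(BJ)/def2-SVP in the gas phase. The same path has a reaction energy of -88.0 kcal/mol between the minima at the two ends of the path, in electronic energy at B3LYP-D3(BJ)/def2-SVP in the gas phase.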